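A: Start with `[H]/N=N/[N:8](O)[CH2:1][O:5][CH:7]=C` as drawn. N8 carries a hydroxyl group and a diazenyl chain, and its third substituent is the methylene carbon C1. C1 is bonded to O5. O5 is bonded to C7, which is the inner carbon of a vinyl group.

B: And the products?

A: `[CH2:1]=[O:5]` and `[H]/N=N/[N:8](O)[CH:7]=C`. The vinyl group moves from oxygen to nitrogen. N8-C7 forms. C7-O5 breaks. C1-N8 breaks. C1-O5 rises to a double bond. The reacting atoms N8, C1, O5 and C7 make a ring of four atoms at the transition state.

B: What would one say from the drawing alone?

A: A forecaster who saw only the structures expected a four-atom ring that swaps two sigma bonds to cost a good deal of energy. The forecaster reasoned that N8 could take up electron density as C1-N8 stretches. It reasoned that O5 could push a lone pair toward C1 meanwhile. The forecaster concluded that stretching C1-N8 should be the cheapest opening motion, so that C1-N8 would change before N8-C7. From that sequence it expected a transition state of central position. It also expected a path in two stages over one saddle, a cleavage part and then a closure part with the extrusion.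

B: Then follow the path. What are the conventions?

A: For energies, barriers are counted from the minimum at the reactant end of the path; unless something else is named they are given in electronic energy, in the gas phase, at B3LYP-D3(BJ)/def2-SVP. For the bonds, the bond orders are of Wiberg's kind, in the IAO basis and the charges are IAO charges.

B: Where does the top of the path lie?

A: In the calculation, the transition state comes at 33% of the stretch of the path in which the bonds change. The climb to it comes out as a 73.1 kcal/mol barrier in electronic energy above the minimum at the reactant end of the path at B3LYP-D3(BJ)/def2-SVP in the gas phase. A single point on the same geometry yields a 67.6 kcal/mol barrier in electronic energy above the minimum at the reactant end of the path at ωB97M-V/def2-TZVP//B3LYP-D3(BJ)/def2-SVP in the gas phase.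

B: How does that stand against the estimate?

A: On the height, the blind forecast of 42.0 kcal/mol for the barrier in electronic energy above the minimum at the reactant end of the path at B3LYP-D3(BJ)/def2-SVP in the gas phase lies 31.1 kcal/mol under the calculated value.

B: Now past the saddle. I want to see the three bonds of the ring side by side in the middle of the stretch.

A: Look at the nitrogen, which has both carbons near it there: 51% into the stretch of the path in which the bonds change, the electronic energy at B3LYP-D3(BJ)/def2-SVP in the gas phase stands at 64.0 kcal/mol above the minimum at the reactant end of the path; N8-C7 is 1.51 Å long (bond order 0.90), C7-O5 is 2.06 Å long (0.17), C1-N8 is 1.63 Å long (0.65).

B: That invites the question of sequence.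

A: N8-C7 reaches half of its change at 27% of the stretch of the path in which the bonds change, and C1-N8 reaches half of its change at 61% of that stretch. As to which of these two bonds moves when, the blind forecast that C1-N8 would change before N8-C7 along the path does not hold: along the path N8-C7 changes before C1-N8.

B: And the carbon-oxygen bond to the vinyl group, relative to the methylene-nitrogen bond?

A: The computed path says that along the path C1-N8 lags behind C7-O5.

B: Does the path break into parts?

A: The blind forecast that the path would run in two stages does not hold: the path runs in one stage.

B: What about the character of the saddle itself?

A: Regarding its position, the forecast that the transition state would be central holds: judged by how far the bond changes have come, the transition state is central.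

B: Finish at the product end. What do formaldehyde and the vinyl-bearing nitrogen look like as the bond changes run out?

A: At the close of the stretch the two fragments stand like this: 100% into the stretch of the path in which the bonds change, the electronic energy at B3LYP-D3(BJ)/def2-SVP in the gas phase stands at 31.1 kcal/mol above the minimum at the reactant end of the path; N8-C7 is 1.42 Å long (bond order 1.03), C7-O5 is 2.67 Å long (0.01), C1-N8 is 2.28 Å long (0.11).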